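Start with what is drawn. The diene `[CH2:9]=[CH:4]/[CH:2]=[CH:7]/Br` carries a bromine on C7, one end of its four-carbon chain, and its other end, C9, is a plain methylene. In `[CH2:3]=[CH:6]C(N)=O` the primary amide group sits on C6, and C3 is the unsubstituted end of the alkene. C9-C3 and C7-C6 are the new bonds, so a cyclohexene closes, `NC(=O)[C@H:6]1[CH2:3][CH2:9][CH:4]=[CH:2][C@@H:7]1Br`, with bromine and amide on neighbouring ring carbons. C4-C2 rises to a double bond, while C9-C4, C2-C7 and C3-C6 drop from double to single bonds. The reacting atoms form a ring of six at the saddle point, on the exo path with the diene s-cis.

The forecaster reasoned that the bromine would leave the diene neither helped nor hurt. It reasoned that the amide should make the alkene a moderately willing partner, so that the barrier should fall in the usual range for such a cycloaddition. For the reaction energy the forecaster argued that trading two pi bonds for two sigma bonds should release a good deal of energy, and that the neighbouring substituents would take a little of it back.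

A word on conventions comes next: barriers are counted from the separated molecules; unless something else is named they are given in electronic energy, in the gas phase, at ωB97M-V/def2-TZVP//B3LYP-D3(BJ)/def2-SVP. For this saddle point the calculation finds a 15.5 kcal/mol barrier in electronic energy above the separated molecules at ωB97M-V/def2-TZVP//B3LYP-D3(BJ)/def2-SVP in the gas phase. On the climb: the blind forecast of 20.0 kcal/mol for the barrier in electronic energy above the separated molecules at ωB97M-V/def2-TZVP//B3LYP-D3(BJ)/def2-SVP in the gas phase was 4.5 kcal/mol too high. Across the whole step there is a reaction energy in electronic energy between the separate, relaxed molecules of the two sides at ωB97M-V/def2-TZVP//B3LYP-D3(BJ)/def2-SVP in the gas phase that comes to -49.6 kcal/mol. The blind forecast of -38.0 kcal/mol for the reaction energy in electronic energy between the separate, relaxed molecules of the two sides at ωB97M-V/def2-TZVP//B3LYP-D3(BJ)/def2-SVP in the gas phase was 11.6 kcal/mol too high.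

The same saddle point can be quoted in other kinds of energy. With the vibrations at rest counted in, going from electronic energy to electronic energy with zero-point energy at B3LYP-D3(BJ)/def2-SVP in the gas phase raises the barrier, counted from the separated molecules, by 2.2 kcal/mol. For the enthalpy, going from electronic energy to enthalpy at B3LYP-D3(BJ)/def2-SVP in the gas phase raises the barrier, counted from the separated molecules, by 1.2 kcal/mol. The free energy is next, and there going from electronic energy to free energy (harmonic, 1 atm) at B3LYP-D3(BJ)/def2-SVP in the gas phase raises the barrier, counted from the separated molecules, by 15.7 kcal/mol. The treatment of low modes after Grimme gives each vibration an entropy between that of a harmonic oscillator and that of a free rotor, closer to the rotor the softer the vibration, while zero-point energy and enthalpy stay harmonic. With that treatment and the other standard state, the result is a 29.8 kcal/mol barrier in free energy (low modes after Grimme, 1 M) above the separated molecules at ωB97M-V/def2-TZVP//B3LYP-D3(BJ)/def2-SVP in the gas phase.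

The starting point of the count is the remaining choice. The two molecules can form a complex, and from it the calculation has a 19.2 kcal/mol barrier in electronic energy above the complex of the two partners at ωB97M-V/def2-TZVP//B3LYP-D3(BJ)/def2-SVP in the gas phase. In free energy from that zero one gets a 22.3 kcal/mol barrier in free energy (low modes after Grimme, 1 M) above the complex of the two partners at ωB97M-V/def2-TZVP//B3LYP-D3(BJ)/def2-SVP in the gas phase.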